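In `C[C:6]1=[C:3](c2cc(F)cc(F)c2)[CH2:5][CH:9]=[CH:2][CH2:8]1>>C[c:6]1[c:3](-c2cc(F)cc(F)c2)[cH:5][cH:9][cH:2][cH:8]1.[H][H]`, a methyl group sits on C6 and a difluorophenyl group on C3, with fluorine on both meta positions of that phenyl ring. C3 and C6 are the two ends of one ring double bond, and each of them has a methylene carbon as its neighbour in the ring: C5 beside C3, C8 beside C6.

The step drawn here, read from left to right, is a loss of dihydrogen from a cyclohexa-1,4-diene to an arene.

Where do the departing hydrogens sit? The ring of the diene has six carbons, in the order C6, C3, C5, C9, C2, C8. C5 and C8 stand para to each other, and each lies between the two double bonds, C3-C6 and C2-C9. Each of these two methylene carbons carries two hydrogens, and this text names one on each: H5 on C5, H8 on C8.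

Which bonds form and which break? Two bonds break, H5-C5 and C8-H8, and one forms, H5-H8. That new bond makes `[H][H]`, the second product, which carries away both named hydrogens. The methyl group and the difluorophenyl group stay on their carbons.

What changes in the ring? Four ring bonds are single in the diene: C5-C3, C5-C9, C6-C8 and C8-C2. Each of them gains double-bond character. The order of C3-C6 and of C2-C9, double in the diene, drops to that of an arene ring bond.

What is new in `C[c:6]1[cH:8][cH:2][cH:9][cH:5][c:3]1-c1cc(F)cc(F)c1` is the benzene ring, with the methyl group and the difluorophenyl group ortho to each other, and C5, C9, C2 and C8 each bearing one hydrogen.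

B3LYP-D3(BJ)/def2-SVP, gas phase, for energies, geometries and harmonic frequencies alike; in this class one molecule passes through the saddle point, and both barriers count from the reactant at its lowest located minimum. Added here is the change in zero-point energy, the energy that a molecule's vibrations keep even at absolute zero. In electronic energy 45.2 kcal/mol, with zero-point energy 40.8 kcal/mol: this reaction's correction comes to -4.4 kcal/mol. 74 reactions counted for the class: a median correction of -4.6 kcal/mol, four in five between -5.0 kcal/mol and -4.4 kcal/mol. A margin of 0.4 kcal/mol around the electronic barrier less 4.6 kcal/mol took in at least four in five of these reactions: keep it for a further reaction. Here: 40.6 kcal/mol with the median correction, 40.8 kcal/mol by the calculation: 0.2 kcal/mol apart, inside the margin.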